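Which end of `[CH:5]#[N+:7][CH2-:8]` ends up on which alkyne carbon of `Fc1cccc([C:4]#[CH:9])c1`, and does the calculation tell the two pairings apart?

Let us read the three-atom molecule slowly. C5 is a terminal carbon with one hydrogen, triple-bonded to N7, and N7 carries the formal positive charge. N7 is also bonded to C8, a methylene end with the formal negative charge. The chain runs C5, N7, C8, and its two outer atoms are the ones that take up new bonds. Now the alkyne. C4 and C9 share the triple bond. C4 carries a fluorinated benzene ring, with the fluorine meta to the alkyne, and C9 carries a hydrogen.

Two outer atoms and two alkyne carbons can be joined in exactly two ways, and we draw them both on the board.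

Path 2 is `[CH:5]#[N+:7][CH2-:8].Fc1cccc([C:4]#[CH:9])c1>>Fc1cccc([C:4]2=[CH:9][CH2:8][N:7]=[CH:5]2)c1`. Here C5-C4 forms and C8-C9 forms, and we arrive at `Fc1cccc(C2=CCN=C2)c1`. One new bond joins the terminal carbon to the ring-bearing carbon, and the other joins the methylene end to the alkyne carbon with the hydrogen.

Path 1 is `[CH:5]#[N+:7][CH2-:8].Fc1cccc([C:4]#[CH:9])c1>>Fc1cccc([C:4]2=[CH:9][CH:5]=[N:7][CH2:8]2)c1`. Here C5-C9 forms and C8-C4 forms, and we arrive at `Fc1cccc(C2=CC=NC2)c1`. Now one new bond joins the two carbons that each carry a hydrogen, and the other joins the methylene end to the ring-bearing carbon.

Each product is a five-membered ring holding one nitrogen and carrying the fluorinated benzene ring. The two rings differ in the neighbour of the ring-bearing carbon: C5 on path 2, C8 on path 1.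

Three questions stand open on the board. How do the two new bonds compare in length at each saddle point? How high is each barrier over the separated molecules? And do the two heights lie apart enough to name one path?

We follow path 2 to its saddle point. Which of its two new bonds is the shorter there? C5-C4 at the transition state of path 2, 2.53 Å, is longer than C8-C9, 2.38 Å.

To speak of progress along a bond we need a measure, and we write it down: bond orders are Wiberg bond orders in the IAO basis, at B3LYP-D3(BJ)/def2-SVP. On that measure, C5-C4 has covered 16% of the way to its product bond order at the transition state of path 2, and C8-C9 has covered 23% of the way to its product bond order.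

Now path 1, with the same two questions. Which new bond is the shorter at its saddle point, and how far has each one come? C5-C9 at the transition state of path 1, 2.32 Å, is shorter than C8-C4, 2.58 Å. C5-C9 has covered 22% of the way to its product bond order at the transition state of path 1, and C8-C4 has covered 16% of the way to its product bond order.

Where do these saddle points stand on the road from the separated molecules to the rings? The transition state is early in both paths.

We turn to heights, and the convention goes on the board: energies are given in electronic energy at ωB97M-V/def2-TZVP//B3LYP-D3(BJ)/def2-SVP in the gas phase, unless something else is named, and a barrier is counted from the separated molecules. What does each path show over the common zero of the two separated molecules? The barrier in electronic energy above the separated molecules at ωB97M-V/def2-TZVP//B3LYP-D3(BJ)/def2-SVP in the gas phase on path 2, 8.8 kcal/mol, and that on path 1, 8.3 kcal/mol, are about the same. Written as a gap, the barrier in electronic energy above the separated molecules at ωB97M-V/def2-TZVP//B3LYP-D3(BJ)/def2-SVP in the gas phase of path 1 and that of path 2 lie 0.5 kcal/mol apart, which counts as about the same.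

Our opening question comes back at this point, and in the calculation path 1 and path 2 lie too close to name a winner.

What about the two rings against the separated starting molecules? The reaction energy in electronic energy between the separate, relaxed molecules of the two sides at ωB97M-V/def2-TZVP//B3LYP-D3(BJ)/def2-SVP in the gas phase on path 2, -95.2 kcal/mol, and that on path 1, -96.1 kcal/mol, are about the same.

Another pair of barriers goes on the board beside the first: the barrier in electronic energy above the separated molecules at B3LYP-D3(BJ)/def2-SVP in the gas phase on path 1, 5.4 kcal/mol, is lower than that on path 2, 6.6 kcal/mol.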